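In `[N-:1]=[N+:3]=[O:4].COC(=O)C[C:2]#[CH:9]>>COC(=O)C[c:2]1[n:1][n:3][o:4][cH:9]1`, the bonds to be made are O4-C9 and N1-C2, and no bond has to be broken. The step drawn here, read from left to right, is a 1,3-dipolar cycloaddition of nitrous oxide to an alkyne. On the left stands `[N-:1]=[N+:3]=[O:4]`, nitrous oxide, a chain of three atoms with N1 at one end, O4 at the other and N3 between them; N1 carries the negative formal charge, N3 the positive one, and double bonds link N1 to N3 and N3 to O4. The second reactant, `COC(=O)C[C:2]#[CH:9]`, is the methyl ester of a terminal alkyne: C9 bears one hydrogen, and C2 bears a methylene group, which links the triple bond to the ester carbonyl carbon. On the right stands one molecule, `COC(=O)C[c:2]1[n:1][n:3][o:4][cH:9]1`, with a five-membered ring that runs C2, N1, N3, O4, C9 and closes back on C2. O4-C9 ties the oxygen end of nitrous oxide to the alkyne carbon with the hydrogen, and N1-C2 ties the nitrogen end to the alkyne carbon with the methylene group. O4-N3 drops to a single bond in the drawn ring, where O4 has N3 and C9 as its two neighbours. C9-C2, triple in the alkyne, stands in the product as a ring bond, and the formal charges of N1 and N3 are gone. Reaction energies are differences between the separate, relaxed molecules of the two sides; the geometries come from B3LYP-D3(BJ)/def2-SVP and stay the same at both levels; the comparison is of electronic energies in the gas phase. This step's reaction energy reads -44.9 kcal/mol at M06-2X/def2-TZVP and -47.8 kcal/mol at ωB97M-V/def2-TZVP, a shift of -2.9 kcal/mol. For this class (119 counted steps), the same change of level shifts the reaction energy by -3.3 kcal/mol in the median, by -3.9 kcal/mol to -3.0 kcal/mol in eight of ten; this step, one of those counted, lies over that span. Given a further step of the class, the reaction energy at ωB97M-V/def2-TZVP is estimated as the one at M06-2X/def2-TZVP less 3.3 kcal/mol, with a margin of 0.6 kcal/mol, as far as that span reaches from the median; what the margin covers is the shift's spread among the counted steps, not the error of either level. Applied to this step, the rule turns -44.9 kcal/mol into -48.2 kcal/mol (less 3.3 kcal/mol); at ωB97M-V/def2-TZVP the calculation gives -47.8 kcal/mol, a gap of 0.4 kcal/mol, inside the margin; if the 3.3 kcal/mol is left out, the gap comes to 2.9 kcal/mol; since the margin is the span's longer side, a step beyond the end nearer the median can still lie inside it.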